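`C[C:4](=[C:11]=N)[NH:7][CH2:13]C>>[H]/N=[CH:11]/[C:4](C)=[NH+:7]\[CH-:13]C` is the first reaction, and four of its atoms carry labels. In the starting molecule C4 is a carbon that bears a methyl group, a double bond to C11 and a single bond to N7. C11 stands in the middle of two cumulated double bonds, one to C4 and one to an unlabelled end nitrogen that carries a hydrogen. N7 is an amine nitrogen with one hydrogen of its own, placed between C4 and C13. C13 is the methylene carbon of an ethyl group, and H13 is one of the two hydrogens on it.

`[H]/[N:10]=[N:8]/[N:3]=[CH2:9]>>[N:3]1=[N:8][NH:10][CH2:9]1` is the second reaction, and its four named atoms make up the whole chain of the starting molecule. N10 is the end nitrogen, bearing one hydrogen and doubly bonded to N8. N8 is joined by a single bond to N3. N3 is doubly bonded to C9, a methylene end with two hydrogens.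

What changes in the first reaction? H13 leaves C13 and arrives at C11: C13-H13 breaks and C11-H13 forms. C4-C11 drops to a single bond. The chain of carbon and nitrogen atoms keeps its sequence, and no ring appears on either side of the arrow.

What is there at the end that was not there at the start? In the product `[H]/N=[CH:11]/[C:4](C)=[NH+:7]\[CH-:13]C` C11 is an imine carbon with one hydrogen, the former H13, still doubly bonded to the end nitrogen. N7 is drawn with a double bond to C4 and a positive formal charge, and it keeps its hydrogen. C13 is drawn with a negative formal charge, one hydrogen and its methyl group. The cumulated pair of double bonds is gone, and two formal charges of opposite sign stand on neighbouring atoms in a molecule that is neutral overall.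

What changes in the second reaction? The two ends of the chain meet: C9-N10 forms. Around it the double bonds move by one place: C9-N3 drops to a single bond, N8-N3 rises to a double bond, and N8-N10 drops to a single bond. At the saddle point the reacting atoms form a ring of four atoms. Every hydrogen stays on the atom that held it at the start.

What is new in its product? `[N:3]1=[N:8][NH:10][CH2:9]1` is a four-membered ring of three nitrogens and one carbon. It holds one double bond between two nitrogens, where the open chain held two double bonds, and it carries no formal charge.

Where are the two reactions alike, read off the drawings alone? Each starts from an open chain with double bonds to nitrogen, each rearranges within its own skeleton, and each shifts double bonds along that skeleton. Where are they unlike? One moves a hydrogen from carbon to carbon and ends as an open chain with formal charges. The other closes a ring between chain ends and ends without charges. One molecule bears two methyl groups, the other has no carbon substituent at all. Sorted by what goes in, what comes out and which atoms take part, in the first reaction a hydrogen is among the atoms whose bonds form or break, in the second reaction none is; both start from one molecule and end as one.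

How high is each barrier, and by which kind of energy is it told? All barriers here stand at ωB97M-V/def2-TZVP on geometries from B3LYP-D3(BJ)/def2-SVP in the gas phase; each barrier is counted from the minimum at the reactant end of the path. The frequencies at B3LYP-D3(BJ)/def2-SVP give the zero-point and thermal terms; the temperature is 298.15 K. For the first reaction, in kcal/mol: 37.2 in electronic energy, 34.3 with zero-point energy, 33.9 as an enthalpy, 34.8 as a free energy (harmonic, 1 atm), 34.6 as a free energy (low modes after Grimme, 1 M). The barrier of the second reaction, kind by kind, in kcal/mol: 34.6 (electronic energy), 34.2 (with zero-point energy), 33.6 (enthalpy), 34.8 (free energy, harmonic, 1 atm), 34.8 (free energy, low modes after Grimme, 1 M).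

What does zero-point energy do to each barrier? In the calculation, zero-point energy shifts the first reaction's barrier by -2.9 kcal/mol and the second reaction's by -0.4 kcal/mol; 2.5 kcal/mol lies between the two steps, and the lower one is the first reaction's.

What comes with the step from enthalpy to free energy? Going from enthalpy to free energy (harmonic, 1 atm) moves the first reaction's barrier by +0.9 kcal/mol and the second's by +1.2 kcal/mol: about the same step in both.

And what of the change of standard state? From 1 atm to 1 M neither free-energy barrier moves: in each reaction one species becomes one saddle point.

Where does each zero-point step stand among computed reactions of its own kind? For the hydrogen shift, -2.9 kcal/mol is the first reaction's zero-point step; the 2,900 computed reactions from one molecule with a hydrogen among the atoms whose bonds form or break have a median of -3.7 kcal/mol, with the first tenth at -5.5 kcal/mol and the last at -2.6 kcal/mol: it lies between the two tenths. For the ring closure, the second reaction's zero-point step, -0.4 kcal/mol, lies above the last tenth of the 4,051 computed reactions from one molecule with no hydrogen among the atoms whose bonds form or break: median -1.8 kcal/mol, first and last tenth -3.3 kcal/mol and -0.8 kcal/mol.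

Which barrier stands above the other at the two ends of the series of energies? By the computed values, in electronic energy the first reaction's barrier is the higher by 2.6 kcal/mol; in free energy (low modes after Grimme, 1 M) the second reaction's is, by 0.2 kcal/mol: the order has turned round.

How often do two zero-point steps lie this way round in such pairs? Here the zero-point step is the lower where a hydrogen is among the atoms whose bonds form or break, as in 81 of 100 pairs of this kind.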